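The forecaster had the structures, the bonds that change, the level, the medium and the question. It had no number of the calculation: no energy, no length, no charge. Here is what it looked at: `CC(C)(C)Oc1cc[c:5]([N:9]=[N+:8]=[N-:2])[n:4]c1>>CC(C)(C)Oc1cc[c:5]2[n:9][n:8][n:2][n:4]2c1`.

As drawn, from left to right, this step is an azide-tetrazole ring closure.

Reading the drawing slowly. The six-membered ring holds one nitrogen, N4, and C5 stands right next to it. C5 carries the azide chain through N9, and the chain runs on through N8 to N2 at its free end. A tert-butoxy group hangs on the ring through oxygen, and the carbon bearing that oxygen stands para to C5. The new bond is N4-N2, which ties the free end of the chain to the ring nitrogen. The product has a five-membered ring fused to the six-membered one. The other two bonds to watch are C5-N9 and N8-N2.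

The forecaster reasoned that the lone pair on N4 would attack N2 in a pericyclic closure. It thought the main cost would be bending the nearly linear azide until N2 could reach N4. Disturbing the pyridine ring was expected to cost something as well. The forecaster assumed the closure would be entropically cheap once the azide had N2 pointing toward N4. The forecaster reasoned that the alkoxy group para to C5 would push electron density into the ring. That should make N4 readier to attack than in the parent without the group, and it should also favour the cyclised form. The forecaster inferred a figure for the barrier from these considerations.

For the geometry, the forecaster pictured the two ends of the N4-N2 contact: the open distance in the reactive azide conformer and the finished bond in the tetrazole. It reasoned that a closure of this sort would have the forming bond partly made at the transition state and the azide already bent. The forecaster inferred a distance for N4-N2 from that. It concluded that the transition state would lie roughly midway between the two ends, and it judged the transition state central.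

Now the calculation. The path has a single stage.

Start with the new bond, since its length can be pictured straight from the drawing. The ring closes with N4-N2 measuring 1.35 Å at the product end of the path. The saddle point itself has N4-N2 measuring 1.98 Å at the transition state. The forecast of 1.95 Å for N4-N2 was 0.03 Å too short, which counts as a hit.

Next, the electrons. By bond order is meant the Wiberg bond order in the IAO basis, by charge the IAO charge, at B3LYP-D3(BJ)/def2-SVP. Take the ring nitrogen of the new bond: the calculation has -0.30 e on N4 at the reactant end of the path and then -0.17 e on N4 at the transition state. Its partner in the new bond carries -0.15 e on N2 at the reactant end of the path and then -0.09 e on N2 at the transition state.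

The three bonds on my watch list stand at N4-N2 with a bond order of 0.45, C5-N9 with a bond order of 1.16 and N8-N2 with a bond order of 2.07. N4-N2 has covered 37% of the way to its product bond order. As for the look of the saddle point, the blind forecast that the transition state would be central does not hold: the saddle point is early.

Now the energies. Energies are given in free energy (harmonic, 1 M) at ωB97M-V/def2-TZVP//B3LYP-D3(BJ)/def2-SVP in the gas phase, unless something else is named, and a barrier is counted from the reactant at its lowest located minimum. The two ends of the step are separated by a reaction energy of -2.3 kcal/mol in free energy (harmonic, 1 M) between the separate, relaxed molecules of the two sides at ωB97M-V/def2-TZVP//B3LYP-D3(BJ)/def2-SVP in the gas phase.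

How much does the medium move the climb? Going from the gas phase to a conductor-like polarizable continuum model of acetonitrile at B3LYP-D3(BJ)/def2-SVP, in electronic energy, lowers the barrier, counted from the reactant at its lowest located minimum, by 1.7 kcal/mol. With the second continuum model, going from the gas phase to the SMD (solvation model based on density) continuum model of acetonitrile at B3LYP-D3(BJ)/def2-SVP, in electronic energy, lowers the barrier, counted from the reactant at its lowest located minimum, by 2.6 kcal/mol. Then the other solvent: going from the gas phase to a conductor-like polarizable continuum model of toluene at B3LYP-D3(BJ)/def2-SVP, in electronic energy, moves the barrier, counted from the reactant at its lowest located minimum, by 0.9 kcal/mol, which counts as about the same. Its second model gives this: going from the gas phase to the SMD (solvation model based on density) continuum model of toluene at B3LYP-D3(BJ)/def2-SVP, in electronic energy, lowers the barrier, counted from the reactant at its lowest located minimum, by 1.6 kcal/mol.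

Last, the height of the climb across the methods. Keeping the structures of the saddle point and of the minima on both sides as B3LYP-D3(BJ)/def2-SVP gave them, the barrier in free energy (harmonic, 1 M) above the reactant at its lowest located minimum in the gas phase is 21.7 kcal/mol at B3LYP-D3(BJ)/def2-SVP, 19.5 kcal/mol at B3LYP/6-31G(d), 21.9 kcal/mol at PBE0-D3(BJ)/def2-SVP, 23.4 kcal/mol at ωB97X-D/def2-SVP and 22.0 kcal/mol at ωB97M-V/def2-TZVP. The blind forecast of 21.0 kcal/mol for the barrier in free energy (harmonic, 1 M) above the reactant at its lowest located minimum at ωB97M-V/def2-TZVP//B3LYP-D3(BJ)/def2-SVP in the gas phase was 1.0 kcal/mol too low, which counts as a hit.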